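The forecaster's first thought went to the charges in `c1(ccc([C@@H]2C/C(C[C@H](c3ccc(OC)cc3)[N:5]2CCC[CH2:6][Br:7])=N\N2C(NCC2=O)=S)cc1)OC>>C1[N+:5]2([C@H](c3ccc(cc3)OC)C/C(C[C@@H]2c2ccc(OC)cc2)=N\N2C(=S)NCC2=O)[CH2:6]CC1.[Br-:7]`.

Read left to right, the step is a cyclisation in which an amine drives out bromide from its own chain.

What would such a step cost? The forecaster reasoned that a neutral molecule would become a cation and an anion here. It argued that in the gas phase only the attraction within the separating pair would offset that cost.

What else would bear on the height of the barrier? The forecaster reasoned that the para-methoxyphenyl groups on the two carbons beside N5 would hinder its lone pair and raise the barrier. It expected the short tether to bend the angle through N5, C6 and Br7 away from linear at some further cost.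

And what might help? The forecaster argued that a good amine donor and the polarisable aryl rings should stabilise the growing positive charge. It thought that nearby carbon-hydrogen bonds might give the departing bromide some stabilisation. The remote hydrazone and thiohydantoin portion should matter little, in the forecaster's view. The forecaster judged that these effects would balance at one figure for the barrier.

What of the two changing bonds? The forecaster pictured a late, charge-separated transition state. It expected C6-Br7 to be strongly stretched, and it expected the forming N5-C6 bond to be fairly advanced.

Each of these claims needs a number, and each number needs a stated origin.

The source of the structures and energies is a neural network potential named OrbMol v2.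

Throughout, the zero is the starting minimum, with gas-phase electronic energy.

How high, then, is the barrier? The computation finds a barrier of 27.3 kcal/mol. The path was traced from one initial conformer.

The blind guess of 24.0 kcal/mol for the barrier came out 3.3 kcal/mol too low.

What about the overall energy change? This step shows a -4.5 kcal/mol reaction energy between the two end minima, the products lying together as an ion pair.

Now the bonds, and one definition has to come first: GFN2-xTB yielded the Wiberg bond orders.

In this step C6-Br7 breaks and N5-C6 forms. What binds the three atoms at the saddle point? The computed structure shows C6-Br7 with a bond order of 0.55 at the saddle point and N5-C6 with a bond order of 0.32.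

How stretched is the breaking bond? The reactant has C6-Br7 of length 1.96 Å at the path's start, and the saddle point shows C6-Br7 of length 2.51 Å in the transition state.

The forecast of 2.60 Å for C6-Br7 ended up 0.09 Å too long.

And the new bond? In the product stands an N5-C6 distance of 1.53 Å at the path's end; the computed saddle point has N5-C6 at 2.05 Å at the transition state.

The forecast of 2.05 Å for N5-C6 came out right to the printed digit. The potential mimics ωB97M-V/def2-TZVPD.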